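`C[C:10]1=[CH:4][C@H:11]2[C:7](=O)[O:3][C@@H:9]1[CH:2]=[C:5]2c1ccco1>>C[c:10]1[cH:4][cH:11][c:5](-c2ccco2)[cH:2][cH:9]1.O=[C:7]=[O:3]`

`C[C:10]1=[CH:4][C@H:11]2[C:7](=O)[O:3][C@@H:9]1[CH:2]=[C:5]2C(F)(F)F>>C[c:10]1[cH:4][cH:11][c:5](C(F)(F)F)[cH:2][cH:9]1.O=[C:7]=[O:3]`

The two reactions shown share their class: either one, taken from left to right as drawn, is a retro-Diels-Alder loss of carbon dioxide from the bicyclic adduct of a 2-pyrone and an alkyne.

Both members start from one bridged frame on the left-hand side. The bridgehead carbons C9 and C11 are joined by three two-atom bridges: the double bond C4-C10, with a methyl group on C10; the double bond C5-C2; and the lactone link, in which O3 is bonded to C9 and the carbonyl carbon C7 to C11. The right-hand side of each reaction holds two molecules: carbon dioxide, built from C7, O3 and the carbonyl oxygen, and a benzene ring of the six carbons C2, C4, C5, C9, C10 and C11. Two bonds break, C11-C7 and C9-O3. No pair of atoms unconnected on the left-hand side is connected on the right-hand side. C7-O3 rises to a double bond. C11-C4, C11-C5, C10-C9 and C9-C2 gain double-bond character as bonds of the benzene ring, and C4-C10 and C5-C2, drawn double on the left-hand side, are ring bonds there as well. The one changed group stands on C5: a furan ring, attached through the carbon next to its oxygen, in the 2-furyl member, and a trifluoromethyl group in the trifluoromethyl member. On the left-hand side, C5 is next to C11, an end of the breaking bond C11-C7, and C2 separates it from C9, an end of C9-O3. On the right-hand side, the group sits on the ring carbon C5, opposite C10.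

Reactants and products keep the structures optimised at B3LYP-D3(BJ)/def2-SVP, at whichever level their energy is computed; a reaction energy is, for both members, the difference between the separate, relaxed molecules of the two sides, left-hand side subtracted from right-hand side; lower means further towards the negative; at 1.0 kcal/mol or less apart, two reaction energies are too close to call; the reaction energies compared are electronic ones, for the gas phase.

Taken at B3LYP-D3(BJ)/def2-SVP, the reaction energy is -44.4 kcal/mol in the 2-furyl member's case and -47.0 kcal/mol in the trifluoromethyl member's: a difference of 2.6 kcal/mol, and the trifluoromethyl member lies lower.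

The reaction energies at ωB97M-V/def2-TZVP are -40.8 kcal/mol (the 2-furyl member) and -43.6 kcal/mol (the trifluoromethyl member); the difference comes to 2.8 kcal/mol, and the lower value belongs to the trifluoromethyl member.

Run the trifluoromethyl member's reaction forwards and the 2-furyl member's backwards, on paper: the energy of that exchange is the trifluoromethyl member's reaction energy less the 2-furyl member's.

The step from B3LYP-D3(BJ)/def2-SVP to ωB97M-V/def2-TZVP changes the reaction energy of the 2-furyl member by +3.6 kcal/mol and that of the trifluoromethyl member by +3.4 kcal/mol; with its sign, the difference is -2.6 kcal/mol before and -2.8 kcal/mol after the change, 0.2 kcal/mol apart.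

For 329 counted pairs from 247 reactions of the class, one reaction energy shifts by 3.7 kcal/mol and a pair's difference by 0.3 kcal/mol (median sizes); in eight pairs out of ten the difference changes by 0.6 kcal/mol at most; for the 250 pairs that can be ranked at B3LYP-D3(BJ)/def2-SVP, the ranking at ωB97M-V/def2-TZVP is the same in 230, reversed in none and too close to call in 20; this pair is one of the pairs counted for the class.

If a pair is a new one of this class, take the difference as it stands at B3LYP-D3(BJ)/def2-SVP and use that value at ωB97M-V/def2-TZVP: eight pairs out of ten stay within 0.6 kcal/mol; in 230 of the 250 ranked pairs the lower member stays the same; single reaction energies are shifted at least twice as much, 3.7 kcal/mol against 0.3 kcal/mol in the median; the 0.6 kcal/mol reflects how the differences scatter, not how accurate either level is.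

This pair: a change of 0.2 kcal/mol in the difference, within the 0.6 kcal/mol that covers eight pairs in ten; at B3LYP-D3(BJ)/def2-SVP as at ωB97M-V/def2-TZVP, the lower reaction energy belongs to the trifluoromethyl member.

How often such an estimate holds was counted on some computed cases of the class; for further cases it may hold less often.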